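Take the reactant end of the path, before any bond has started to change, in the reaction `COC(=O)c1ccc(/[CH:1]=[CH:8]/[CH2:5][B:4](F)F)cc1>>COC(=O)c1ccc([C@@H:1]([CH:8]=[CH2:5])[B:4](F)F)cc1`. As drawn, from left to right, this step is a 1,3-borotropic shift of an allylboron compound. The reactant, `COC(=O)c1ccc(/[CH:1]=[CH:8]/[CH2:5][B:4](F)F)cc1`, is built on a six-membered benzene ring with two substituents para to each other. One is a methyl ester group, its carbonyl carbon attached directly to the ring. The other is a three-carbon chain, and the atoms of this chain carry the labels of the step. C1 is attached to the ring and bears one hydrogen. C8 bears one hydrogen and is joined to C1 by the double bond of the chain, which is drawn trans. C5 is a methylene carbon, joined to C8 by a single bond and to B4. B4 holds two fluorine atoms, and C5 is its third neighbour, so the boron atom is three-coordinate as drawn.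

The two drawings differ in the carbon partner of B4. The bond B4-C1 forms and the bond B4-C5 breaks. Within the chain, C5-C8 rises to a double bond and C8-C1 drops to a single bond. C8 stays bonded to both C1 and C5 on each side of the arrow. The two fluorine atoms stay on B4, and each chain carbon keeps its hydrogens: one on C1, one on C8, two on C5.

The product, `[CH2:5]=[CH:8][C@@H:1]([B:4](F)F)c1ccc(C(=O)OC)cc1`, has its groups gathered on C1, which now bears the aryl ring, one hydrogen, the difluoroboryl group and C8. C8 and C5 make up a terminal vinyl group, with C5 as its methylene end. C1 has four different substituents, so it is a stereocentre, and the drawing gives one configuration of it. The ester group stands on the ring carbon para to the one that bears C1, and it is drawn alike on both sides. At the two termini of the chain the substitution differs: C1 bears the aryl ring, and C5 bears hydrogen atoms alone beside its bonds to C8 and B4.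

How far a bond has come means the share that it has made of its change in Wiberg bond order between the path's two ends; energies are electronic, at B3LYP-D3(BJ)/def2-SVP, in the gas phase, counted from the minimum at the reactant end of the path. 32.7 kcal/mol up to the saddle point, +7.0 kcal/mol from end to end of the path. The saddle point in numbers: B4-C1 1.82 Å (bond order 0.52) and B4-C5 1.87 Å (bond order 0.49). On the mean the two forming and breaking bonds have come 53% of their way at the saddle point; the 155 steps of its class computed alike show a median of 54%, eight of ten between 50% and 59%: this step lies inside that span. Of these steps the half with a reaction energy of +4.5 kcal/mol or under has its saddle points at a median of 53%, the other half at 54%: within a point of each other: in this class the two halves do not part; this step is of the more uphill half. Over 167 classes computed alike the classes' saddle points lie at a median of 26% in the most downhill third of the classes, by their median reaction energies (-107.9 kcal/mol to -35.0 kcal/mol), of 39% in the middle third and of 51% in the third at the uphill end (-7.8 kcal/mol to +38.4 kcal/mol); this step's class, at +4.5 kcal/mol, stands in the last third; for related steps textbooks know this direction, the more downhill the earlier the saddle point, as the Hammond postulate. In this step's class the bonds have come within 5 points of the class's median in eight of ten or more of the steps: so much to allow for on a next step of the class.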